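The forecaster thought at once of a four-centre exchange of sigma bonds. I follow that thought before I look at anything computed. The whole step is `[H]/N=[CH:4]\C.N[NH:5]N>>[H]/N=[C:4](\C)[N:5](N)N.[H][H]`. I read off the changes. C4-H4 breaks and N5-H5 breaks. C4-N5 forms and H4-H5 forms. The reacting atoms close a ring of four atoms at the saddle point. To fix the names, partner A is `[H]/N=[CH:4]\C`, which bears C4 and H4, and partner B is `N[NH:5]N`, which bears N5 and H5.

Now the forecaster's line of thought. The forecaster reasoned that so tight a ring would be costly to reach. It reasoned that hydrogen atoms should be poor bridges in such an exchange. It thought that two strong bonds would have to be largely broken before the new ones could pay anything back, so it expected a very high barrier. The forecaster judged that the substituents would help only slightly, since it thought the exchange essentially nonpolar. The forecaster assumed a reaction energy close to zero, so it expected a central transition state. It pictured H5 roughly midway in its transfer, with N5-H5 expected to be clearly stretched. It expected H4-H5 to be still elongated but already closing.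

That is the forecast. I turn to the computed structure and take geometry first. I begin with the bond that lets H5 go. At the start I find N5-H5 measuring 1.02 Å at the reactant end of the path. The optimised saddle point has N5-H5 measuring 1.10 Å at the transition state. On this length, the forecast of 1.35 Å for N5-H5 came out 0.25 Å too long.

Next the two hydrogens. The saddle point shows H4-H5 measuring 1.39 Å, and the path finishes with H4-H5 measuring 0.76 Å at the product end of the path. The blind forecast of 1.05 Å for H4-H5 at the transition state came out 0.34 Å too short.

I want the other two bonds as well. The carbon side starts with C4-H4 measuring 1.10 Å at the reactant end of the path. At the top I read C4-H4 measuring 1.89 Å at the transition state and C4-N5 measuring 1.53 Å.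

How far has each bond come? I need a convention for that: the bond orders are of Wiberg's kind, in the IAO basis and the charges are IAO charges, at B3LYP-D3(BJ)/def2-SVP. I go bond by bond. For the new bond to carbon, C4-N5 has covered 74% of the way to its product bond order at the transition state. For the bond that carbon gives up, C4-H4 has covered 71% of the way to its product bond order. On the nitrogen side, N5-H5 has covered 30% of the way to its product bond order. Between the hydrogens, H4-H5 has covered 20% of the way to its product bond order. Averaging over the ring, the four forming and breaking bonds have made 49% of their change in bond order on average. I also note a synchronicity of 0.68 at the transition state. As to where the saddle point lies, the blind forecast that the transition state would be central holds: this is a central transition state.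

What moves in the imaginary mode? The frequency analysis yields a single imaginary frequency of 1124i cm-1. Within that mode, H4-H5 makes up 68% of the stretching of the four forming and breaking bonds in the imaginary mode.

Does charge move between the partners? Yes: partner B has given up 0.43 e of charge at the transition state. I check H4 itself. It begins with a charge of 0.13 e on H4 at the reactant end of the path and carries a charge of -0.43 e on H4 at the transition state. So the exchange came out more polar than the essentially nonpolar one the forecaster expected.

Now the energies. I fix the convention once: the level is ωB97M-V/def2-TZVP//B3LYP-D3(BJ)/def2-SVP in the gas phase and the energies are given in electronic energy, unless something else is named; a barrier is counted from the separated molecules. I ask what each partner pays to reach its shape at the top. In the decomposition, the 96.0 kcal/mol of electronic energy to distort partner A, the 12.5 kcal/mol of electronic energy to distort partner B and the electronic interaction energy of -54.0 kcal/mol between them add up to the barrier of 54.5 kcal/mol in electronic energy above the separated molecules at B3LYP-D3(BJ)/def2-SVP in the gas phase.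

Then the thermodynamics of the step. The two sides are separated by a reaction energy of -2.2 kcal/mol in electronic energy between the separate, relaxed molecules of the two sides at ωB97M-V/def2-TZVP//B3LYP-D3(BJ)/def2-SVP in the gas phase.

One question is left, the height. I check a second functional on the same geometry and get a 63.4 kcal/mol barrier in electronic energy above the separated molecules at M06-2X/def2-TZVP//B3LYP-D3(BJ)/def2-SVP in the gas phase. The reference calculation gives a 62.2 kcal/mol barrier in electronic energy above the separated molecules at ωB97M-V/def2-TZVP//B3LYP-D3(BJ)/def2-SVP in the gas phase. Against that number, the blind forecast of 82.0 kcal/mol for the barrier in electronic energy above the separated molecules at ωB97M-V/def2-TZVP//B3LYP-D3(BJ)/def2-SVP in the gas phase came out 19.8 kcal/mol too high.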